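`Br[C:7]#[N+:9][O-:1].C/[CH:4]=[N:5]/c1ccc(F)cc1`

Start, class, with the five atoms O1, N9, C7, N5 and C4, which form a ring at the saddle point of `Br[C:7]#[N+:9][O-:1].C/[CH:4]=[N:5]/c1ccc(F)cc1>>C[C@@H:4]1[O:1][N:9]=[C:7](Br)[N:5]1c1ccc(F)cc1`; in that ring the bonds change. As drawn, from left to right, this step is a 1,3-dipolar cycloaddition of a nitrile oxide to an imine. Read the structures with me. In `[O-:1][N+:9]#[C:7]Br`, C7 carries the bromine and a triple bond to N9, and N9 carries O1. In `C/[CH:4]=[N:5]/c1ccc(F)cc1`, C4 carries a methyl group and a double bond to N5, and N5 carries the fluorophenyl ring. What must happen to reach `C[C@@H:4]1[O:1][N:9]=[C:7](Br)[N:5]1c1ccc(F)cc1`? Two new bonds form, C7-N5 and O1-C4. N5-C4 drops to a single bond, and C7-N9, drawn triple on the left, is drawn double on the right.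

Where was this saddle point found? It and the minima on both sides were optimised at B3LYP-D3(BJ)/def2-SVP in the gas phase; every other level you meet today is a single point on those geometries. Two questions stand open for you. How high is the barrier at each level? And how far does the number shift from one level to the next? Energies are given in electronic energy at B3LYP-D3(BJ)/def2-SVP in the gas phase and a barrier is counted from the separated molecules, unless something else is named.

For the starting level, the calculation gives a barrier of 2.9 kcal/mol in electronic energy above the separated molecules at B3LYP-D3(BJ)/def2-SVP in the gas phase. The step as a whole comes with a -44.3 kcal/mol reaction energy in electronic energy between the separate, relaxed molecules of the two sides at B3LYP-D3(BJ)/def2-SVP in the gas phase.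

Now swap the basis set. What do you get? A single point there returns a barrier of 0.6 kcal/mol in electronic energy above the separated molecules at B3LYP-D3(BJ)/6-31G(d)//B3LYP-D3(BJ)/def2-SVP in the gas phase. That saddle point also carries a barrier of 9.4 kcal/mol in electronic energy above the complex of the two partners at B3LYP-D3(BJ)/6-31G(d)//B3LYP-D3(BJ)/def2-SVP in the gas phase. The depth of the complex is no sharp number here: in a double-zeta basis close partners borrow each other's basis functions, and that lowers both the complex and the transition state by a few kcal/mol against the separated molecules. And the step as a whole? It comes out with a -48.2 kcal/mol reaction energy in electronic energy between the separate, relaxed molecules of the two sides at B3LYP-D3(BJ)/6-31G(d)//B3LYP-D3(BJ)/def2-SVP in the gas phase. How large is the shift? From B3LYP-D3(BJ)/def2-SVP to B3LYP-D3(BJ)/6-31G(d)//B3LYP-D3(BJ)/def2-SVP the barrier, counted from the separated molecules, falls by 2.3 kcal/mol; both barriers are in electronic energy in the gas phase.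

Next, swap the functional and return to the basis set of the optimisation. What now? This single point returns a barrier of 6.9 kcal/mol in electronic energy above the separated molecules at ωB97X-D/def2-SVP//B3LYP-D3(BJ)/def2-SVP in the gas phase. The step as a whole stands at a -50.0 kcal/mol reaction energy in electronic energy between the separate, relaxed molecules of the two sides at ωB97X-D/def2-SVP//B3LYP-D3(BJ)/def2-SVP in the gas phase. One shift remains for you to read. From B3LYP-D3(BJ)/def2-SVP to ωB97X-D/def2-SVP//B3LYP-D3(BJ)/def2-SVP the barrier, counted from the separated molecules, rises by 4.0 kcal/mol; both barriers are in electronic energy in the gas phase.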